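The groups at the reacting atoms can be read off `Fc1ccccc1/[CH:7]=[S+:2]/[O-:1].FC(F)(F)[C:5]#[CH:3]>>Fc1ccccc1[C@@H:7]1[S:2][O:1][C:5](C(F)(F)F)=[CH:3]1`. C7 carries one hydrogen and a benzene ring that has a fluorine on the ring carbon next to the point of attachment. S2 is bonded to C7 and O1 and to nothing else, with a formal positive charge on S2 and a formal negative charge on O1. In the other molecule, C3 carries a hydrogen and C5 carries the trifluoromethyl group. The step drawn here, read from left to right, is a 1,3-dipolar cycloaddition of a sulfine (a thiocarbonyl oxide) to an alkyne.

Which atoms does each molecule bring? The sulfine `[O-:1]/[S+:2]=[CH:7]/c1ccccc1F` brings a chain of three atoms, C7, S2 and O1, with C7-S2 drawn as a double bond and O1-S2 as a single bond. The alkyne `[CH:3]#[C:5]C(F)(F)F` brings C3 and C5, joined by a triple bond.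

Which ends meet? Two bonds form. C7-C3 joins the carbon of the sulfine to the alkyne carbon that bears hydrogen. O1-C5 joins the oxygen of the sulfine to the alkyne carbon that bears the trifluoromethyl group.

What happens to the bonds already present? C7-S2 drops to a single bond, and C3-C5 drops to a double bond. O1-S2 is drawn as a single bond on both sides of the arrow. No bond breaks in the drawing.

What is new in the product? The structure `Fc1ccccc1[C@H:7]1[CH:3]=[C:5](C(F)(F)F)[O:1][S:2]1` holds a five-membered ring of one sulfur, one oxygen and three carbons, and it carries no formal charges. C7 is now a stereocentre, bearing its hydrogen and the fluorophenyl ring. C5 now bears O1 beside the trifluoromethyl group.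

Both barriers are electronic energies in the gas phase, counted from the separated molecules, on geometries from B3LYP-D3(BJ)/def2-SVP. The barrier of this step: 15.6 kcal/mol at B3LYP/def2-SVP; 8.8 kcal/mol at B3LYP-D3(BJ)/def2-SVP; the move, -6.8 kcal/mol. The 511 steps of its class computed alike show -8.9 kcal/mol in the median for that change, eight of ten between -10.6 kcal/mol and -6.8 kcal/mol: this step lies at the upper edge of that span. A next step of this class computed alike: its barrier at B3LYP/def2-SVP plus the class's median, give or take 2.1 kcal/mol, is what to expect at B3LYP-D3(BJ)/def2-SVP: it held in eight of ten or more of these steps. For this step too the sum came within the allowance: 6.7 kcal/mol, 2.1 kcal/mol from its barrier at B3LYP-D3(BJ)/def2-SVP. A basis as small as def2-SVP describes oxidised sulfur poorly. On the same geometries the more reliable ωB97M-V/def2-TZVP gives this step a barrier of 17.8 kcal/mol.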